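`FC(F)[C:8]#[CH:5].C[B:3](C)[Cl:9]`

On the left of the step stand two molecules. The alkyne `[CH:5]#[C:8]C(F)F` ends in a hydrogen on C5, and its other alkyne carbon, C8, bears the difluoromethyl group. The boron atom B3 of `C[B:3](C)[Cl:9]` bears two methyl groups and the chlorine atom Cl9. As drawn, the two molecules react as `FC(F)[C:8]#[CH:5].C[B:3](C)[Cl:9]>>C[B:3](C)/[CH:5]=[C:8](/C(F)F)[Cl:9]`. As drawn, from left to right, this step is a haloboration of an alkyne, boron and the halogen adding to one side over four centres. Comparing the two sides, C5-B3 forms, C8-Cl9 forms and B3-Cl9 breaks, so boron ends up on the carbon that bears the hydrogen, and chlorine on the carbon that bears the difluoromethyl group. The carbon-carbon triple bond of the left side stands as a double bond on the right. The drawing names the bonds that change and leaves the energy open. How high is the saddle point between the two sides? From which starting point is that height counted? What becomes of the number when the method for the energy changes on the same geometries?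

Unless something else is named, an energy here is an electronic energy at ωB97M-V/def2-TZVP on geometries from B3LYP-D3(BJ)/def2-SVP in the gas phase and a barrier is counted from the separated molecules. In the calculation, the saddle point between the two sides carries a 19.7 kcal/mol barrier at ωB97M-V/def2-TZVP//B3LYP-D3(BJ)/def2-SVP in the gas phase, in electronic energy, above the separated molecules. The two partners also form a complex at the reactant end of the path, and this minimum is a starting point of its own. The same saddle point has a 23.4 kcal/mol barrier at ωB97M-V/def2-TZVP//B3LYP-D3(BJ)/def2-SVP in the gas phase, in electronic energy, above the complex of the two partners.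

How far apart do the two zeros lie? Counted from the complex of the two partners the barrier in electronic energy at B3LYP-D3(BJ)/def2-SVP in the gas phase is 6.2 kcal/mol higher than counted from the separated molecules. One caution: in a basis of this size each partner borrows the other's basis functions once the two are close, which lowers the complex and the transition state by a few kcal/mol against the separated molecules (basis-set superposition).

The next question concerns the method. The structures now stay fixed, and each method is applied to the same three stationary points. Level after level on the same structures (the saddle point and the minima on both sides, from B3LYP-D3(BJ)/def2-SVP), the barrier in electronic energy above the separated molecules in the gas phase reads 16.2 kcal/mol at B3LYP-D3(BJ)/def2-SVP, 21.2 kcal/mol at M06-2X/6-311+G(d,p), 13.0 kcal/mol at PBE0-D3(BJ)/def2-SVP, 21.9 kcal/mol at ωB97X-D/def2-TZVP and 19.7 kcal/mol at ωB97M-V/def2-TZVP. What separates each method from the one that supplied the geometries? With B3LYP-D3(BJ)/def2-SVP as the reference, M06-2X/6-311+G(d,p)//B3LYP-D3(BJ)/def2-SVP gives a barrier, counted from the separated molecules, that is 5.0 kcal/mol higher, in electronic energy in the gas phase. On the same footing, with B3LYP-D3(BJ)/def2-SVP as the reference, PBE0-D3(BJ)/def2-SVP//B3LYP-D3(BJ)/def2-SVP gives a barrier, counted from the separated molecules, that is 3.2 kcal/mol lower, in electronic energy in the gas phase. The remaining comparison concerns the range-separated functional with dispersion correction named next: with B3LYP-D3(BJ)/def2-SVP as the reference, ωB97X-D/def2-TZVP//B3LYP-D3(BJ)/def2-SVP gives a barrier, counted from the separated molecules, that is 5.7 kcal/mol higher, in electronic energy in the gas phase.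

Where does the step lead? The step has a reaction energy of -13.0 kcal/mol at B3LYP-D3(BJ)/def2-SVP in the gas phase, in electronic energy, between the minima at the two ends of the path. The calculation also finds a reaction energy of -12.1 kcal/mol at ωB97M-V/def2-TZVP//B3LYP-D3(BJ)/def2-SVP in the gas phase, in electronic energy, between the minima at the two ends of the path.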